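In `C[C@@H]1[N:4]([CH2:6]C#N)[CH2:5]1>>C[C@@H]1[N+:4]([CH-:6]C#N)=[CH:5]1.[H][H]`, the bond to be made is H5-H6 and the bonds to be broken are C6-H6 and C5-H5. A hydrogen-hydrogen bond forms, two carbon-hydrogen bonds break and a carbon-nitrogen single bond becomes a double bond: this pattern the step shares with the other members of its class, steps that start from one molecule, all from two public data sets, all recomputed at one level. The class takes in which changing bonds share an atom and leaves out all else in a structure; in size the members go up to 7 non-hydrogen atoms. The reactant is an aziridine, a three-membered ring made of N4, C5 and a third atom, a ring carbon that bears a methyl group and is a stereocentre. C5 is the methylene carbon of that ring, and H5 is one of its two hydrogens. N4 bears a cyanomethyl group outside the ring: C6 is its methylene carbon, holding H6, another hydrogen and the cyano group. The molecule is neutral as drawn, with no formal charge on any atom. C5 and C6 are both bonded to N4, so the two hydrogens lost stand on the two carbon neighbours of one nitrogen, H5 and H6 being separated by the chain C5, N4, C6. At the saddle point the reacting atoms H5, C5, N4, C6 and H6 form a ring of five atoms. H5 and H6 end up as dihydrogen, the second product. In the organic product C5-N4 rises to a double bond within the three-membered ring, and C5 bears one hydrogen. N4 now bears a positive formal charge, and C6, with its remaining hydrogen and the cyano group, bears a negative formal charge. The two barriers told here count from the minimum at the reactant end of the path; in this class one molecule passes through the saddle point; all at B3LYP-D3(BJ)/def2-SVP, geometries and harmonic frequencies too, as an ideal gas at 298.15 K and 1 atm. A Gibbs free energy of activation adds to the electronic barrier the changes in zero-point energy, thermal enthalpy and, times minus the temperature, entropy. A correction of -5.8 kcal/mol leads from this step's barrier of 76.4 kcal/mol in electronic energy to 70.6 kcal/mol in free energy. Among 40 steps of this class the correction runs from -6.7 kcal/mol to -4.6 kcal/mol in four cases of five, with -5.8 kcal/mol as its median; the step told here lies inside that range. With only the electronic barrier of a further step in hand: take off 5.8 kcal/mol, keep 1.2 kcal/mol as margin; at least four of five counted steps lay inside. On this step the rule predicts 70.6 kcal/mol, the calculation finds 70.6 kcal/mol, 0.0 kcal/mol away, inside the margin. With the geometries unchanged, a better level, ωB97M-V/def2-TZVP, gives this step an electronic barrier of 87.6 kcal/mol.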